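Read from left to right, `CC(=O)[C:6]#[N+:7][O-:8].C[C:2](C(F)(F)F)=[O:9]>>CC(=O)[C:6]1=[N:7][O:8][C@@:2](C)(C(F)(F)F)[O:9]1` calls for two new bonds, C6-O9 and O8-C2, and no bond breaks outright. As drawn, from left to right, this step is a 1,3-dipolar cycloaddition of a nitrile oxide to a carbonyl group.

The nitrile oxide `CC(=O)[C:6]#[N+:7][O-:8]` offers a chain of three reacting atoms: C6, N7 and O8. C6 is joined to N7 by a triple bond, N7 carries the formal positive charge, and O8, bonded to N7 alone, carries the formal negative charge. On C6 stands an acetyl group, bonded through its carbonyl carbon; this group appears unaltered in the product as drawn. The partner `C[C:2](C(F)(F)F)=[O:9]` is trifluoroacetone, a ketone whose carbonyl carbon C2 bears a methyl group and a trifluoromethyl group and is joined to O9 by a double bond.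

The two outer atoms of the chain, C6 and O8, are the ones that meet the carbonyl group of the ketone: C6 bonds to O9, and O8 bonds to C2. C6-N7 drops to a double bond, and O9-C2 drops to a single bond. N7-O8 is drawn as a single bond on both sides.

The product `CC(=O)[C:6]1=[N:7][O:8][C@@:2](C)(C(F)(F)F)[O:9]1` holds a new five-membered ring of C6, N7, O8, C2 and O9, and it carries no formal charge. C6 now bears the acetyl group, O9 and a double bond to N7, while C2 is a stereocentre, drawn in one configuration, that bears the methyl group, the trifluoromethyl group, O8 and O9.

Counted from the separated molecules: electronic energies, gas phase, geometries from B3LYP-D3(BJ)/def2-SVP throughout. This step's barrier reads 6.2 kcal/mol at B3LYP-D3(BJ)/def2-SVP and 8.8 kcal/mol at ωB97M-V/def2-TZVP, a move by +2.6 kcal/mol. The 47 steps of its class computed alike show +2.2 kcal/mol in the median for that change, eight of ten between +1.5 kcal/mol and +3.0 kcal/mol: this step lies inside that span. A next step of this class computed alike: its barrier at B3LYP-D3(BJ)/def2-SVP plus the class's median, give or take 0.8 kcal/mol, is what to expect at ωB97M-V/def2-TZVP: it held in eight of ten or more of these steps. On this step itself 6.2 kcal/mol with the median added gives 8.4 kcal/mol, 0.4 kcal/mol from the 8.8 kcal/mol at ωB97M-V/def2-TZVP: within that allowance; taken as it is, the barrier at B3LYP-D3(BJ)/def2-SVP misses that at ωB97M-V/def2-TZVP by 2.6 kcal/mol; this step is one of the 47 steps counted.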